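`FC(F)C[C:8]#[CH:2].C[BH:6]C`

Notes to self, starting at the reacting atoms: the alkyne's terminal carbon C2 bears a hydrogen, its inner carbon C8 bears a methylene leading on to a carbon with two fluorines, and the boron B6 of the other molecule bears two methyl groups and the hydrogen H6. As drawn: `FC(F)C[C:8]#[CH:2].C[BH:6]C>>C[B:6](C)/[CH:2]=[CH:8]/CC(F)F`. As drawn, from left to right, this step is a hydroboration of an alkyne by a free monomeric borane, boron and hydrogen adding to one side over four centres. The left side holds two molecules: a terminal alkyne with a difluorinated chain, and dimethylborane, with B6 three-coordinate and no formal charge on any atom. The right side holds one molecule, an alkenyl dimethylborane. Two bonds form, C2-B6 and C8-H6, and one breaks, B6-H6. C2-C8 is drawn triple in the alkyne and double in the product. The product is drawn trans: B6 on C2 and the chain on C8 lie on opposite sides of that double bond, and B6 and H6 lie on the same side. In this class two molecules become one; energies, geometries and harmonic frequencies alike come from B3LYP-D3(BJ)/def2-SVP, gas phase; for both reaction energies the reactant side's energy is taken off the product side's: a difference between the separate, relaxed molecules of the two sides. This step's reaction energy: -55.1 kcal/mol in electronic energy, -50.7 kcal/mol with zero-point energy; the correction is +4.4 kcal/mol. Zero-point energy is what vibrations hold even at absolute zero; two molecules end as one, so free motion has turned into further vibrations, and the product side holds more zero-point energy. Over 22,029 computed steps of every class in which two molecules become one (up to 28 non-hydrogen atoms), the corrections have their median at +4.5 kcal/mol; +3.4 kcal/mol to +5.6 kcal/mol holds four in five; a step of an unknown class can go by this: add 4.5 kcal/mol to its electronic reaction energy, give or take 1.1 kcal/mol. That margin comes from the classes counted, most of them cycloadditions, and holds less often outside them. Among 104 counted steps of this class the median correction is +4.4 kcal/mol; +3.8 kcal/mol to +4.6 kcal/mol holds four in five; this step lies inside that range. The class's rule gives a further step's reaction energy with zero-point energy as its electronic reaction energy plus 4.4 kcal/mol, give or take 0.6 kcal/mol, as far as that range reaches from the median; the two margins come from how far the corrections scatter; the error of the level itself is in neither. The coarser rule, worked on this step, gives -50.6 kcal/mol where the calculation has -50.7 kcal/mol: 0.1 kcal/mol apart, inside the coarser rule's margin of 1.1 kcal/mol. With the class's median, -55.1 kcal/mol plus 4.4 kcal/mol, the estimate for this step, -50.7 kcal/mol, meets the computed value to the tenth; of the two the class's rule lands nearer.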